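Groups on the reacting atoms come first, all of them readable from the drawing: `C[Si](C)(C)C/C=[C:2]1\[CH2:5][C:6](=O)[O:9]1>>C[Si](C)(C)CC=[C:2]=[O:9].O=[C:6]=[CH2:5]`. The step drawn here, read from left to right, is a [2+2] cycloreversion of a 4-alkylidene beta-lactone to two ketenes.

The reactant `C[Si](C)(C)C/C=[C:2]1\[CH2:5][C:6](=O)[O:9]1` is one molecule with one four-membered ring. Going round that ring, the atoms run C2, C5, C6, O9 and back to C2: three carbons and one oxygen. C2 is the ring carbon carrying the exocyclic double bond. It has no hydrogen, and its three neighbours are O9, C5 and the alkene carbon outside the ring. That outer alkene carbon bears one hydrogen and a methylene group, and the methylene bears the trimethylsilyl group. The silicon therefore stands on the side chain, away from the ring atoms, and none of its bonds is among those that change. C5 is the ring methylene, with two hydrogens, and it is the link between C2 and C6. C6 is the lactone carbonyl carbon: it bears an unlabelled carbonyl oxygen and is joined to C5 and O9. O9 is the ring oxygen, the link between C6 and C2. No atom in the drawing has a formal charge.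

Two ring bonds break, C5-C2 and C6-O9, and they lie opposite each other in the ring. C5-C6 rises to a double bond, which makes the ketene `[CH2:5]=[C:6]=O`: C6 has its carbonyl oxygen and C5 its two hydrogens. O9-C2 rises to a double bond, which makes the ketene `C[Si](C)(C)CC=[C:2]=[O:9]`, where C2 has the alkene carbon with the silicon-bearing chain as its other double-bond partner.

Counted from the reactant at its lowest located minimum: electronic energies, gas phase, geometries from B3LYP-D3(BJ)/def2-SVP throughout. Between M06-2X/def2-TZVP and ωB97M-V/def2-TZVP this step's barrier moves by +0.6 kcal/mol: from 52.3 kcal/mol to 52.9 kcal/mol. The 55 steps of its class computed alike show +0.5 kcal/mol in the median for that change, eight of ten between +0.1 kcal/mol and +1.0 kcal/mol: this step lies inside that span. A small median move, +0.5 kcal/mol: what counts on a next step of this class computed alike is the allowance, 0.5 kcal/mol around the barrier at M06-2X/def2-TZVP with the median added: it held in eight of ten or more of these steps. This step's own sum, 52.8 kcal/mol, misses its barrier at ωB97M-V/def2-TZVP by 0.1 kcal/mol: within the allowance; without the median added the miss is 0.6 kcal/mol; this step is itself among the 55 steps counted.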